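`O=c1o[cH:9][cH:6][cH:1][cH:3]1.C1CC1[CH:2]=[CH2:7]`

What does exchanging the cyclopropyl group on C2 for a dimethoxymethyl group do to the barrier and the transition state of the cycloaddition of a terminal alkene to the ring `O=c1cccco1`?

The cyclopropyl member is drawn as `O=c1o[cH:9][cH:6][cH:1][cH:3]1.C1CC1[CH:2]=[CH2:7]>>O=C1O[C@@H:9]2[CH:6]=[CH:1][C@H:3]1[C@@H:2](C1CC1)[CH2:7]2`, and the dimethoxymethyl member as `O=c1o[cH:9][cH:6][cH:1][cH:3]1.COC(OC)[CH:2]=[CH2:7]>>COC(OC)[C@H:2]1[C@@H:3]2C(=O)O[C@@H:9]([CH:6]=[CH:1]2)[CH2:7]1`. The ring has six atoms. C3 stands next to the carbonyl carbon, C9 stands next to the ring oxygen, and C1 and C6 lie between them. The alkene consists of C2, which carries the group, and C7, its terminal methylene. Two bonds form: C3-C2 and C9-C7. C2-C7 drops to a single bond, and C1-C6 rises to a double bond. The changed group sits directly on an atom that gains a bond, and the partner of that atom, C3, has the carbonyl group as its neighbour.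

The forecaster reasoned that the carbonyl group would leave the ring short of electrons and that an electron-rich alkene would suit it best. It expected the cyclopropyl group to act as a mild donor toward the double bond, and it expected this to lower the barrier. The forecaster reasoned that the carbon bearing two oxygens would pull density out of the double bond and raise the barrier. The forecaster thought the two methoxy arms would also take up room near C3. The forecaster concluded that the cyclopropyl member would have the lower barrier, and it guessed a definite size for the gap.

Unless something else is named, an energy here is an electronic energy at ωB97M-V/def2-TZVP on geometries from B3LYP-D3(BJ)/def2-SVP in the gas phase and a barrier is counted from the separated molecules. On the order of the two barriers, the blind forecast that the cyclopropyl member would have the lower barrier does not hold: the barrier in electronic energy above the separated molecules at ωB97M-V/def2-TZVP//B3LYP-D3(BJ)/def2-SVP in the gas phase for the dimethoxymethyl member, 19.2 kcal/mol, is lower than that for the cyclopropyl member, 20.4 kcal/mol. The blind forecast of 2.0 kcal/mol for the gap by which the cyclopropyl member would lie below the other, both barriers taken in electronic energy above the separated molecules at ωB97M-V/def2-TZVP//B3LYP-D3(BJ)/def2-SVP in the gas phase, came out 3.2 kcal/mol too large. The barrier in electronic energy above the separated molecules at ωB97M-V/def2-TZVP//B3LYP-D3(BJ)/def2-SVP in the gas phase of the dimethoxymethyl member lies 1.2 kcal/mol below that of the cyclopropyl member.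

Now the two transition states. By bond order is meant the Wiberg bond order in the IAO basis, at B3LYP-D3(BJ)/def2-SVP. The bond to ask about is C3-C2, at the carbon that carries the changed group, and then C9-C7, at the methylene end. The two members are about the same in the mean share of their change in bond order that the two forming bonds have made, the share of its change in bond order that C3-C2 has made and the share of its change in bond order that C9-C7 has made, all at the transition state. As for the position on the path, the transition state is early in both members.

How evenly the two forming bonds change is a separate question. The synchronicity at the transition state of the cyclopropyl member, 0.83, is smaller than that at the transition state of the dimethoxymethyl member, 0.91.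

The next question is where the step ends. The reaction energy in electronic energy between the separate, relaxed molecules of the two sides at ωB97M-V/def2-TZVP//B3LYP-D3(BJ)/def2-SVP in the gas phase for the cyclopropyl member, -30.7 kcal/mol, and that for the dimethoxymethyl member, -31.0 kcal/mol, are about the same.

The geometry optimisation supplies a second pair of barriers: the barrier in electronic energy above the separated molecules at B3LYP-D3(BJ)/def2-SVP in the gas phase for the dimethoxymethyl member, 14.6 kcal/mol, is lower than that for the cyclopropyl member, 16.4 kcal/mol.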